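`COC(=O)[C:6]1=[C:7](c2ccco2)[CH2:4][C:1](=[O:8])[CH2:2]1`

A methyl ester sits on C6, a furan ring joined through the carbon next to its oxygen sits on C7, and C1 is a ketone carbon carrying O8, with the methylenes C2 and C4 on either side of it: `COC(=O)[C:6]1=[C:7](c2ccco2)[CH2:4][C:1](=[O:8])[CH2:2]1>>COC(=O)[C:6]([C:7](c1ccco1)=[CH2:4])=[CH2:2].[C-:1]#[O+:8]`. As drawn, from left to right, this step is a cheletropic loss of carbon monoxide from a cyclic ketone to a diene.

The reactant `COC(=O)[C:6]1=[C:7](c2ccco2)[CH2:4][C:1](=[O:8])[CH2:2]1` is a five-membered all-carbon ring: going round it gives C1, C2, C6, C7, C4 and back to C1. Its one ring double bond is C6-C7, and neither of those two carbons bears a hydrogen. The ester group and the furan ring hang directly on that double bond, one at each end. C2 links C6 to the carbonyl carbon and C4 links C7 to it, so each methylene stands between the ring double bond and the ketone. The two methylenes are different as drawn: C2 is on the ester side, C4 on the furan side.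

Two bonds break, C4-C1 and C2-C1, and these are the only two ring bonds at the carbonyl carbon. C1 and O8 leave as `[C-:1]#[O+:8]`, and C1-O8 rises to a triple bond. In the carbon skeleton, C4-C7 rises to a double bond, C6-C2 rises to a double bond, and C7-C6 drops to a single bond. Hydrogens stay where they are, two each on C2 and C4. The ring is gone in `C=C(C(=C)c1ccco1)C(=O)OC`, an open chain whose new features are its two terminal methylene double bonds, with the ester group and the furan ring on the inner carbons.

Gas phase, electronic energies, barriers from the reactant at its lowest located minimum; the geometries come from B3LYP-D3(BJ)/def2-SVP. At B3LYP/def2-SVP this step's barrier is 61.4 kcal/mol, at B3LYP-D3(BJ)/def2-SVP 59.4 kcal/mol: a move by -2.0 kcal/mol. Among the 378 steps of its class computed alike the median move is -1.1 kcal/mol; between -1.8 kcal/mol and -0.6 kcal/mol lie eight of ten: this step lies under the lower end of that span. The barrier at B3LYP/def2-SVP with the class's median added came within 0.7 kcal/mol of the barrier at B3LYP-D3(BJ)/def2-SVP in eight of ten or more of these steps: allow for as much on a next step of the class. This step's own sum, 60.3 kcal/mol, misses its barrier at B3LYP-D3(BJ)/def2-SVP by 0.9 kcal/mol: more than the allowance.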